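Step to keep, as drawn: `FC(F)C1(C(F)F)CC[C:3](=[O+:9][O-:6])CC1>>FC(F)C1(C(F)F)CC[C:3]2(CC1)[O:6][O:9]2`.

The step drawn here, read from left to right, is a closure of a carbonyl oxide to a dioxirane.

On the left, C3 is a member of a six-membered carbon ring and carries no hydrogen. O9 stands outside the ring, double-bonded to C3, with a formal positive charge. O6 is the terminal oxygen of the group and has a formal negative charge. The left-hand molecule is therefore a carbonyl oxide: neutral overall, with a charge-separated chain of two oxygens on C3. The ring carbon across from C3, three bonds away along either arm, bears two difluoromethyl groups, and methylene groups fill the four ring positions in between.

On the right stands the dioxirane, again one molecule, and no atom in it has a formal charge. C3, O6 and O9 make up a three-membered ring, which shares C3 alone with the six-membered ring, so C3 is a spiro centre. The new bond is C3-O6, and it closes the small ring. C3-O9 drops to a single bond. That lost double-bond link is all that goes: no drawn connection between two atoms breaks. C3 has three bonded neighbours on the left and four on the right.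

The geometries, the harmonic frequencies and the energies all come from one level, B3LYP-D3(BJ)/def2-SVP in the gas phase; the two reaction energies told here are taken between the reactant and the product, each at its lowest located minimum, as the product side's energy less the reactant side's; in this class one molecule becomes another; free energies are for ideal gases at 298.15 K, each species at 1 atm; the entropy term of a correction is minus that temperature times the change of entropy, so a loss of entropy gives it a plus sign.

This step has an electronic reaction energy of -21.2 kcal/mol; in free energy it stands at -19.8 kcal/mol: a correction of +1.4 kcal/mol.

+0.9 kcal/mol is the entropy term by itself: with the count of molecules unchanged, translation carries over and rotation nearly so; what is left of the correction, +0.5 kcal/mol, is zero-point energy and thermal enthalpy.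

Whatever the class, over 17,607 computed steps in which one molecule becomes another, the largest with 26 non-hydrogen atoms, the corrections centre on a median of +0.1 kcal/mol, with four in five between -1.6 kcal/mol and +3.1 kcal/mol; where no class is known, the rule by the count of molecules adds nothing to the electronic reaction energy; keep a margin of 3.0 kcal/mol.

In this class by itself 32 steps are counted: a median correction of +1.1 kcal/mol, with four in five from +0.3 kcal/mol to +1.6 kcal/mol; this step's own correction lies inside that range.

To estimate the reaction energy in free energy of a further step of this class, add 1.1 kcal/mol to its electronic reaction energy and allow a margin of 0.8 kcal/mol, that range's farthest reach from its median, which covers at least four in five of the counted steps; the two margins come from how far the corrections scatter; the error of the level itself is in neither; the class's margin, 0.8 kcal/mol, is more than half of its median correction's 1.1 kcal/mol: the class's rule tells the sign of the correction rather than its size.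

Here the rule by the count of molecules leaves -21.2 kcal/mol as it stands, and the calculation gives -19.8 kcal/mol: a gap of 1.4 kcal/mol, inside that rule's margin of 3.0 kcal/mol.

By the class's median, -21.2 kcal/mol plus 1.1 kcal/mol, the estimate for this step is -20.1 kcal/mol: a gap of 0.3 kcal/mol to the computed -19.8 kcal/mol, inside the class's margin of 0.8 kcal/mol; the nearer estimate is the class's.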